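Student: If someone sees only the drawn structures of this ring closure, how high a barrier and what kind of transition state does that person arrive at, and how does that stand against the calculation?

Tutor: Let us start with what the forecaster had in hand. It saw the open chain `C[C:1](/[CH:3]=[N:8]\N)=[C:2](/C)N` and the ring compound `C[C:1]1=[CH:3][N:8](N)[C@@:2]1(C)N`, the bonds that change, the method and the medium. It saw no energy, no length, no bond order. The drawn structures say this much to anyone. A chain of four atoms runs from C2 through C1 and C3 to N8. C2 bears a methyl group and an amino group, C1 bears a methyl group, and N8 bears an amino group. The two ends of the chain are joined in the product, so C2-N8 forms and a four-membered ring closes. Within that ring C2-C1 drops to a single bond, C1-C3 rises to a double bond, and C3-N8 drops to a single bond.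

From there the forecaster reasoned toward three things. It thought that the small ring with a fully substituted carbon at C2 should lie above the open chain in energy. It also argued that the two amino groups should lend the open chain some delocalisation that would go away on closure. From a product placed that way the forecaster inferred that the transition state should be late, with the ends of the chain already turned toward each other. For the length of the new bond the forecaster reasoned that nitrogen is the smaller atom and that a late closure should leave a short gap. For the barrier the forecaster thought of the closure of an all-carbon diene as the yardstick. It expected the amino groups to take something off that value, and it expected the substituted carbon and the small ring to put something on.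

Now to the geometry that the optimisation delivers. At the saddle point the reacting atoms form a ring of four atoms, and the vibrational analysis has a single imaginary frequency of 387i cm-1. The optimised structure has C2-N8 measuring 2.30 Å at the transition state. The forecast of 2.02 Å for C2-N8 is 0.28 Å shorter than the calculated value. For scale, the same pair of atoms ends as C2-N8 measuring 1.55 Å at the product end of the path.

How far have the bonds come at that point? A word on the measures: bond orders are Wiberg bond orders in the IAO basis and charges are IAO charges, at B3LYP-D3(BJ)/def2-SVP. The new contact appears as C2-N8 with a bond order of 0.35 at the transition state, and C2-N8 has made 38% of its change in bond order. Around the ring the calculation finds C2-C1 with a bond order of 1.15, C1-C3 with a bond order of 1.61 and C3-N8 with a bond order of 1.30. On the course of the path, along the path the bonds change in one stage. The charges at the two ends of the chain can be followed as well. The carbon end starts as C2 with a charge of 0.11 e at the reactant end of the path, and the nitrogen end as N8 with a charge of -0.17 e. At the saddle point these have become C2 with a charge of 0.22 e at the transition state and N8 with a charge of -0.36 e. That brings us to the place of the saddle point on the path. The blind forecast that the transition state would be late does not hold: the saddle point is early.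

The energies remain. As a convention, energies are given in electronic energy at M06-2X/def2-TZVP//B3LYP-D3(BJ)/def2-SVP in the gas phase, unless something else is named, and a barrier is counted from the minimum at the reactant end of the path. Between chain and ring the calculation puts a reaction energy of 20.0 kcal/mol in electronic energy between the minima at the two ends of the path at M06-2X/def2-TZVP//B3LYP-D3(BJ)/def2-SVP in the gas phase. The climb to the saddle point is a barrier in electronic energy above the minimum at the reactant end of the path at M06-2X/def2-TZVP//B3LYP-D3(BJ)/def2-SVP in the gas phase that comes to 56.0 kcal/mol. Against that number, the blind forecast of 36.0 kcal/mol for the barrier in electronic energy above the minimum at the reactant end of the path at M06-2X/def2-TZVP//B3LYP-D3(BJ)/def2-SVP in the gas phase lies 20.0 kcal/mol under the calculated value.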